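Let us start with what is on the board. In `[CH2:9]=[N+:4](C)[N-:8]C(=O)OC` the methylene carbon C9 is doubly bonded to N4, N4 carries a methyl group and the formal positive charge, and next to it stands N8 with the ester group and the formal negative charge. In `C[C:2]#[C:3]CC` the triple bond runs between C2 and C3. C2 bears a methyl group and C3 bears an ethyl group. Each end of the triple bond has one alkyl group on it, and those two groups differ by one methylene unit.

The two ends of the three-atom unit, C9 and N8, have to find the two ends of the triple bond, and there are two ways to pair them. On path 2, C9-C3 forms and N8-C2 forms: `COC(=O)[N-:8][N+:4](C)=[CH2:9].CC[C:3]#[C:2]C>>CC[C:3]1=[C:2](C)[N:8](C(=O)OC)[N:4](C)[CH2:9]1`. On path 1 the pairing is swapped, C9-C2 forms and N8-C3 forms: `COC(=O)[N-:8][N+:4](C)=[CH2:9].CC[C:3]#[C:2]C>>CC[C:3]1=[C:2](C)[CH2:9][N:4](C)[N:8]1C(=O)OC`. In both, C9-N4 drops to a single bond and the triple bond ends up as the double bond of the ring. Each of the two products, `CCC1=C(C)N(C(=O)OC)N(C)C1` and `CCC1=C(C)CN(C)N1C(=O)OC`, holds a five-membered ring. They differ in what sits beside the nitrogen with the ester group: in `CCC1=C(C)N(C(=O)OC)N(C)C1` it is the ring carbon with the methyl group, and in `CCC1=C(C)CN(C)N1C(=O)OC` it is the ring carbon with the ethyl group.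

What would one make of this from the structures alone? The forecaster reasoned that the methyl and the ethyl group would be weak donors of similar strength. The forecaster expected that the frontier orbitals of the triple bond would be spread almost evenly over C2 and C3, with no electronic handle to steer the addition. It reasoned that the paths would then differ only in which alkyl end met which end of the three-atom unit. The ethyl group was thought to be a little more demanding than the methyl group. The forecaster judged that this difference would count for very little at a transition state with long new bonds. The forecaster expected that the two barriers would come out about the same.

We need one convention here: unless something else is named, an energy here is an electronic energy at ωB97M-V/def2-TZVP on geometries from B3LYP-D3(BJ)/def2-SVP in the gas phase, and a barrier is counted from the separated molecules. The blind forecast that the two barriers would come out about the same holds: the barrier in electronic energy above the separated molecules at ωB97M-V/def2-TZVP//B3LYP-D3(BJ)/def2-SVP in the gas phase on path 2, 8.4 kcal/mol, and that on path 1, 8.8 kcal/mol, are about the same.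

Behind those two heights stand two saddle points, and we walk up to each in turn. To speak of how far a bond has travelled we fix one scale: by bond order is meant the Wiberg bond order in the IAO basis, at B3LYP-D3(BJ)/def2-SVP.

We begin with the pairing that joins the methylene to the ethyl-bearing carbon. The optimised structure has 2.19 Å for C9-C3 and 2.40 Å for N8-C2 at the transition state of path 2. C9-C3 has made 32% of its change in bond order, and N8-C2 has made 20% of its change in bond order.

Now we swap the pairing and put the methylene on the methyl-bearing carbon. Here we find 2.20 Å for C9-C2 and 2.37 Å for N8-C3 at the transition state of path 1. C9-C2 has made 31% of its change in bond order, and N8-C3 has made 21% of its change in bond order.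

Setting the two saddle points side by side on the board, the transition state is early in both paths.

How far apart do the two paths stand in energy? In the calculation, the barrier in electronic energy above the separated molecules at ωB97M-V/def2-TZVP//B3LYP-D3(BJ)/def2-SVP in the gas phase of path 1 and that of path 2 lie 0.4 kcal/mol apart, which counts as about the same. Path 2 and path 1 lie too close to name a winner.

The same two saddle points also have energies at the level used for the geometries, and there the barrier in electronic energy above the separated molecules at B3LYP-D3(BJ)/def2-SVP in the gas phase on path 2, 3.2 kcal/mol, and that on path 1, 3.6 kcal/mol, are about the same.

We finish with the two five-membered rings themselves: the reaction energy in electronic energy between the separate, relaxed molecules of the two sides at ωB97M-V/def2-TZVP//B3LYP-D3(BJ)/def2-SVP in the gas phase on path 2, -64.8 kcal/mol, and that on path 1, -65.6 kcal/mol, are about the same.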